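In the labelled reaction `C[C@H:1](c1ccncc1)/[CH:9]=[CH:8]\[CH:4]=[CH2:6]>>C/[C:1](c1ccncc1)=[CH:9]/[CH:8]=[CH:4]\[CH3:6]`, the carbon C1 carries four different groups: a methyl group, a six-membered ring with one nitrogen atom, joined through the carbon opposite that nitrogen, the hydrogen H1 and an open chain of four carbons, C9, C8, C4 and C6. That chain is a diene: C9 and C8 share a double bond, C4 and C6 share another, a single bond links C8 to C4, and C6 is a methylene end. No double bond touches C1, so this one saturated carbon separates the ring from the diene. As drawn, C1 and C4 stand cis across the double bond between C9 and C8. The run from C1 to C6 thus has five carbons, with H1 on one end and the methylene group on the other.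

The product `[CH3:6]/[CH:4]=[CH:8]\[CH:9]=[C:1](\C)c1ccncc1` has no hydrogen on C1, and C6 has become a methyl group, so it bears two methyl groups, one on C1 and one formed from C6. H1 has therefore moved along the chain, and no other atom has changed its neighbours. H1-C1 breaks and H1-C6 forms. The double bonds shift by one position: C9-C8 drops to a single bond, C4-C6 drops to a single bond, C1-C9 rises to a double bond and C8-C4 rises to a double bond. The whole change is one step, a sigmatropic hydrogen shift across five carbons. C1 loses its stereocentre, as it now bears three groups and a double bond. The six-membered ring keeps all its bonds, and as drawn it is now conjugated with the new diene. What remains open is the height of the barrier to this shift of H1.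

Energies are electronic, at B3LYP-D3(BJ)/def2-SVP; the barrier is counted from the minimum at the reactant end of the path; each number in a solvent rests on single points at the gas-phase geometries and is set against the gas phase; 0.5 kcal/mol or less counts as about the same. For this shift of H1 the calculation gives a barrier of 30.7 kcal/mol in the gas phase. In acetonitrile the conductor-like model raises the barrier by 0.4 kcal/mol and SMD raises it by 0.3 kcal/mol: both count as about the same as in the gas phase. In toluene the conductor-like model raises the barrier by 0.2 kcal/mol and SMD leaves it unchanged to the tenth of a kcal/mol: both count as about the same as in the gas phase. In the conductor-like model the barrier comes out about the same in acetonitrile and in toluene: 0.2 kcal/mol apart. By charge is meant the IAO charge. Of the named atoms, C1 is the carbon bearing the methyl group and the nitrogen-containing ring, C9, C8, C4 and C6 are the chain carbons in sequence from it, and H1 is the travelling hydrogen; at them H1-C1 breaks, H1-C6 forms, C1-C9 rises to a double bond, C8-C4 rises to a double bond, C9-C8 drops to a single bond and C4-C6 drops to a single bond. Signs aside, the named atoms bear about as much charge at the transition state as at the reactant end of the path. In every 100 steps computed alike whose named atoms bear about as much charge, signs aside, at the transition state, acetonitrile in the conductor-like model lowers the barrier in 48, raises it in 17 and leaves it about the same in 35: this step belongs to the 35 with about the same barrier; in SMD acetonitrile leaves this step's barrier about the same.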